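`C/[N+:8]([CH2-:7])=[CH:4]\C.CS[C:6]#[C:1]C`

What does a methyl group in place of a hydrogen on C4 do to the cycloaddition of an azomethine ylide onto an alkyne? The methyl member is drawn as `C/[N+:8]([CH2-:7])=[CH:4]\C.CS[C:6]#[C:1]C>>CS[C:6]1=[C:1](C)[C@@H:4](C)[N:8](C)[CH2:7]1` and the hydrogen member as `C[N+:8](=[CH2:4])[CH2-:7].CS[C:6]#[C:1]C>>CS[C:6]1=[C:1](C)[CH2:4][N:8](C)[CH2:7]1`. In both, N8 links the two ylide carbons C4 and C7, C1 of the alkyne carries a methyl group, and C6 carries the methylthio group. C7 is a plain methylene end in both members. C4 carries two hydrogens in the hydrogen member, and one hydrogen and a methyl group in the methyl member. The group that varies stands on an atom of a new bond: C4-C1 forms, C7-C6 forms, and a ring of five atoms closes. C4-N8 drops to a single bond and C1-C6 drops to a double bond.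

The forecaster reasoned that the methyl group on C4 would stand on the forming bond and point at the methyl group on C1. It argued that the two groups would get in each other's way as that bond formed. It expected only a slight gain from electrons pushed into the dipole, because the alkyne would be no electron-poor partner. The forecaster thought that the methyl group would also stabilize the free ylide a little and that this stabilization would have to be given up on the way to the transition state. The forecaster concluded that the hydrogen member would have the lower barrier and that a definite gap would separate the two.

The level here is ωB97M-V/def2-TZVP//B3LYP-D3(BJ)/def2-SVP in the gas phase and the kind of energy electronic energy, save where another is named; a barrier is measured from the separated molecules. The blind forecast that the hydrogen member would have the lower barrier does not hold: the barrier in electronic energy above the separated molecules at ωB97M-V/def2-TZVP//B3LYP-D3(BJ)/def2-SVP in the gas phase for the methyl member, -3.2 kcal/mol, is lower than that for the hydrogen member, -1.5 kcal/mol. As to the size of the gap, the blind forecast of 2.0 kcal/mol for the gap by which the hydrogen member would lie below the other, both barriers taken in electronic energy above the separated molecules at ωB97M-V/def2-TZVP//B3LYP-D3(BJ)/def2-SVP in the gas phase, came out 3.7 kcal/mol too large. From one member to the other, the barrier in electronic energy above the separated molecules at ωB97M-V/def2-TZVP//B3LYP-D3(BJ)/def2-SVP in the gas phase of the methyl member lies 1.7 kcal/mol below that of the hydrogen member.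

The transition state of each member comes next. The bond orders are of Wiberg's kind, in the IAO basis, at B3LYP-D3(BJ)/def2-SVP. How far has C4-C1 come at each transition state, and how far C7-C6? C4-C1 and C7-C6 are about equally far along at the transition state of the methyl member, and C4-C1 and C7-C6 are about equally far along at the transition state of the hydrogen member. On the place of the saddle point along the path, the transition state is early in both members. Across the pair, the two members are about the same in the mean share of their change in bond order that the two forming bonds have made, the share of its change in bond order that C4-C1 has made, the share of its change in bond order that C7-C6 has made and the synchronicity, all at the transition state.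

Where does the step end? Each member ends in its ring, `CSC1=C(C)[C@@H](C)N(C)C1` for the methyl member and `CSC1=C(C)CN(C)C1` for the hydrogen member. The reaction energy in electronic energy between the separate, relaxed molecules of the two sides at ωB97M-V/def2-TZVP//B3LYP-D3(BJ)/def2-SVP in the gas phase for the methyl member, -91.9 kcal/mol, is lower than that for the hydrogen member, -87.1 kcal/mol. How far does the effect on the barrier hang on the level of theory? The barrier in electronic energy above the separated molecules at B3LYP-D3(BJ)/def2-SVP in the gas phase for the methyl member, -5.6 kcal/mol, is lower than that for the hydrogen member, -4.2 kcal/mol.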